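How does the barrier of the reaction `[BH3-:8][NH3+:3].N#Cc1cccc([C:4](C(F)F)=[O:2])c1>>[BH2:8][NH2:3].N#Cc1cccc([C@H:4](C(F)F)[OH:2])c1` respond when the 3-cyanophenyl group on C4 gives way to the 3-methoxyphenyl group of `COc1cccc(C(=O)C(F)F)c1`?

As drawn, C4 is the carbonyl carbon and O2 its oxygen. C4 carries a difluoromethyl group and the aryl ring. The cyano or methoxy group stands on that ring, meta to the ring carbon bonded to C4, and is bonded to no reacting atom. In the partner `[BH3-:8][NH3+:3]`, B8 carries H8 and N3 carries H3. H8 moves from B8 to C4, and H3 moves from N3 to O2. Two bonds form, H8-C4 and H3-O2; two break, B8-H8 and H3-N3; and C4-O2 drops to a single bond.

The forecaster reasoned that the barrier would depend mainly on how readily C4 would accept hydride. It reasoned that the cyano group would pull electron density through the ring and make C4 more electrophilic. The forecaster judged that the methoxy group would exert a weaker inductive pull from the same position. The forecaster expected the 3-cyanophenyl member to have the lower barrier. It argued that the difluoromethyl group would already activate the carbonyl and that a meta group would act only inductively, and it put a figure on the gap.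

The level is ωB97M-V/def2-TZVP//B3LYP-D3(BJ)/def2-SVP in the gas phase and the energies are given in electronic energy, unless something else is named; a barrier is counted from the separated molecules. The blind forecast that the 3-cyanophenyl member would have the lower barrier holds: the barrier in electronic energy above the separated molecules at ωB97M-V/def2-TZVP//B3LYP-D3(BJ)/def2-SVP in the gas phase for the 3-methoxyphenyl member, 3.8 kcal/mol, is higher than that for the 3-cyanophenyl member, 1.9 kcal/mol. On the size of the gap, the blind forecast of 1.5 kcal/mol for the gap by which the 3-cyanophenyl member would lie below the other, both barriers taken in electronic energy above the separated molecules at ωB97M-V/def2-TZVP//B3LYP-D3(BJ)/def2-SVP in the gas phase, came out 0.4 kcal/mol too small, which counts as a hit. As a difference between the members, the barrier in electronic energy above the separated molecules at ωB97M-V/def2-TZVP//B3LYP-D3(BJ)/def2-SVP in the gas phase of the 3-cyanophenyl member lies 1.9 kcal/mol below that of the 3-methoxyphenyl member.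

Now the transition states, bond by bond. By bond order is meant the Wiberg bond order in the IAO basis, by charge the IAO charge, at B3LYP-D3(BJ)/def2-SVP. The transition state is early in both members.

The varied group is attached at C4. The next bond to ask about is H8-C4. H8-C4 is further along than H3-O2 at the transition state of the 3-cyanophenyl member, and H8-C4 is further along than H3-N3 at the transition state of the 3-cyanophenyl member. H8-C4 is further along than H3-N3 at the transition state of the 3-methoxyphenyl member.

H8 comes from B8. The bond to look at then is B8-H8. At the transition state of the 3-cyanophenyl member, B8-H8 is further along than H3-O2, and B8-H8 is further along than H3-N3 at the transition state of the 3-cyanophenyl member. At the transition state of the 3-methoxyphenyl member, H3-O2 is less advanced than B8-H8, and B8-H8 is further along than H3-N3 at the transition state of the 3-methoxyphenyl member.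

The two bonds of H3 remain. At the transition state of the 3-cyanophenyl member, H3-O2 and H3-N3 are about equally far along, and H3-O2 and H3-N3 are about equally far along at the transition state of the 3-methoxyphenyl member. Across the two members, the two members are about the same in the share of its change in bond order that H3-O2 has made, the share of its change in bond order that H8-C4 has made, the share of its change in bond order that H3-N3 has made, the share of its change in bond order that B8-H8 has made, the charge on H3, the charge on N3, the charge on B8, the charge on H8, the charge on C4 and the charge on O2, all at the transition state.

Both members end in `BN` and an alcohol, `N#Cc1cccc([C@@H](O)C(F)F)c1` for the 3-cyanophenyl member and `COc1cccc([C@@H](O)C(F)F)c1` for the 3-methoxyphenyl member. For the whole step, the reaction energy in electronic energy between the separate, relaxed molecules of the two sides at ωB97M-V/def2-TZVP//B3LYP-D3(BJ)/def2-SVP in the gas phase for the 3-methoxyphenyl member, -25.1 kcal/mol, is higher than that for the 3-cyanophenyl member, -26.7 kcal/mol. Finally, the barrier in electronic energy above the separated molecules at B3LYP-D3(BJ)/def2-SVP in the gas phase for the 3-methoxyphenyl member, -2.2 kcal/mol, is higher than that for the 3-cyanophenyl member, -4.3 kcal/mol.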